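Read the groups off the drawing: `c1cc2c(cc1[N+](=O)[O-])ncc(Oc1ccc(cc1)O[CH:5]C)n2.N#C[CH:2]=[CH2:7]>>n1c2c(ccc([N+](=O)[O-])c2)nc(c1)Oc1ccc(O[C@@H:5](C)[CH2:7][CH:2]C#N)cc1`. C5 is a radical carbon that carries a methyl group and an aryloxy oxygen. The aryl ring has a second ether oxygen in the para position, and that oxygen links it to a fused nitrogen ring system with a nitro group on it. In the acrylonitrile, C7 is the bare methylene end of the alkene and C2 carries the cyano group. One new bond forms, C5-C7, and C7-C2 turns into a single bond. In the product the radical centre is C2, next to the cyano group.

The change drawn is an addition of a carbon radical to an alkene that carries an acceptor group.

The forecaster reasoned that the oxygen lone pair makes C5 a nucleophilic radical and that the cyano group lowers the acceptor orbital of the alkene. The forecaster judged the step clearly exothermic. It expected an early transition state with a long forming bond. The forecaster thought the intrinsic electronic barrier should be very small. It reasoned that losing the favourable contacts between the acrylonitrile and the large ring system should add to that, and that tightening the soft modes should add a free-energy penalty.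

How long is the forming bond? The calculation finds C5-C7 of length 2.32 Å at the saddle, beside C7-C2 measuring 1.35 Å at the saddle point. The guess of 2.31 Å for C5-C7 proved 0.01 Å too short. For comparison, the optimised structures show C7-C2 measuring 1.33 Å at the start of the path, a C7-C2 distance of 1.49 Å at the product end of the path and a C5-C7 distance of 1.54 Å at the product end.

Now, how high is the climb? Note for later: barriers count from the two partners' complex, in gas-phase free energy (Grimme's treatment of low modes, 1 atm and 298 K). The energies and coordinates were taken from OrbMol v2, a neural network potential. The climb comes out as a 6.7 kcal/mol barrier. The blind forecast of 7.5 kcal/mol for the barrier came out 0.8 kcal/mol too high. The start is one located arrangement of the partners, in one conformer, which need not be the lowest.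

And the energy of the whole step? The calculation puts next to that barrier a -21.3 kcal/mol reaction energy, between the path's two minima. The potential approximates ωB97M-V/def2-TZVPD.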